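`C[N+:6]([B-:9](F)(F)[CH2:1][C:5](c1ccco1)=[CH2:2])=[CH2:8]`

At the saddle point of this step the reacting atoms form a ring of six, B9, C1, C5, C2, C8 and N6, in a chair. The step as drawn is `C[N+:6]([B-:9](F)(F)[CH2:1][C:5](c1ccco1)=[CH2:2])=[CH2:8]>>C[N:6]([B:9](F)F)[CH2:8][CH2:2][C:5](c1ccco1)=[CH2:1]`. As drawn, from left to right, this step is a transfer of the allyl group from boron to the imine carbon within the adduct of an allylborane with an imine, over a ring of six, giving an aminoborane.

Start on the left. B9 carries two fluorines and the C1 methylene, and it is bonded to N6. N6 carries a methyl group and is double-bonded to the C8 methylene. C1 is bonded to C5, which carries the furan ring and is double-bonded to the C2 methylene. B9 has the formal minus charge and N6 the formal plus.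

Now compare the right side, where those formal charges are gone. C2-C8 forms and C1-B9 breaks. C5-C1 rises to a double bond, C2-C5 drops to a single bond, and N6-C8 drops to a single bond. The furan ring and the two fluorines stay where they were.

A chemist planning around this step wants two answers. How high is the barrier, and how much does that figure depend on the level of theory? What is the energy gap between the two ends of the step?

The saddle point and the minima on both sides were optimised at B3LYP-D3(BJ)/def2-SVP, and the other two levels are single points on those geometries. Energies are given in electronic energy at B3LYP-D3(BJ)/def2-SVP in the gas phase and a barrier is counted from the reactant at its lowest located minimum, unless something else is named.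

Take the change of level before the heights themselves. Turning to the second level, from B3LYP-D3(BJ)/def2-SVP to M06-2X/6-311+G(d,p)//B3LYP-D3(BJ)/def2-SVP the barrier, counted from the reactant at its lowest located minimum, rises by 3.1 kcal/mol; both barriers are in electronic energy in the gas phase. For the third level, from B3LYP-D3(BJ)/def2-SVP to PBE0-D3(BJ)/def2-TZVP//B3LYP-D3(BJ)/def2-SVP the barrier, counted from the reactant at its lowest located minimum, moves by 0.8 kcal/mol: the two values count as about the same; both barriers are in electronic energy in the gas phase.

So what are the heights themselves? In the calculation, the barrier in electronic energy above the reactant at its lowest located minimum in the gas phase, always with the saddle point and the minima on both sides as optimised at B3LYP-D3(BJ)/def2-SVP, comes to 3.3 kcal/mol at B3LYP-D3(BJ)/def2-SVP, 6.4 kcal/mol at M06-2X/6-311+G(d,p) and 2.5 kcal/mol at PBE0-D3(BJ)/def2-TZVP.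

Now the two ends of the step, adduct against aminoborane. At the geometry's own level the calculation arrives at a -23.4 kcal/mol reaction energy between the reactant and the product, each at its lowest located minimum, in electronic energy at B3LYP-D3(BJ)/def2-SVP in the gas phase. The second level brings a -23.2 kcal/mol reaction energy between the reactant and the product, each at its lowest located minimum, in electronic energy at M06-2X/6-311+G(d,p)//B3LYP-D3(BJ)/def2-SVP in the gas phase. The third level brings a -23.7 kcal/mol reaction energy between the reactant and the product, each at its lowest located minimum, in electronic energy at PBE0-D3(BJ)/def2-TZVP//B3LYP-D3(BJ)/def2-SVP in the gas phase.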